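The question: which bonds change in the step `CCO/[C:6](=[C:10](\C)[CH-:1][N+:9]#[C:3]C)[CH3:4]>>CCO[C:6](/[C:10](C)=[CH:1]\[N:9]=[CH:3]\C)=[CH2:4]`, what does its transition state look like, how high is its barrier and where does it end?

H4-C4 has to break and H4-C3 has to form: H4 passes from C4 to C3. As drawn, from left to right, this step is a [1,6] shift of hydrogen from a methyl group, cis to the dipole on the far carbon of the vinyl group, to the nitrile carbon of a C-vinyl nitrile ylide, giving a 2-azatriene. C4 is the carbon of the methyl group on C6, and C6 also carries the ethoxy group. C10 carries a methyl group of its own and links C6 to C1; C1 is bonded to N9, and N9 to C3, which carries a methyl group as well. In the same step C4-C6 rises to a double bond, C6-C10 drops to a single bond, C10-C1 rises to a double bond and N9-C3 drops from a triple to a double bond.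

At the saddle point, how long are the two bonds to H4, and how far has each come? The optimised structure has 1.47 Å for H4-C3 and 1.29 Å for H4-C4 at the transition state. The two ends of the path, for comparison, have H4-C4 at 1.11 Å at the reactant end of the path and H4-C3 at 1.11 Å at the product end of the path. The bond orders are of Wiberg's kind, in the IAO basis and the charges are IAO charges, at B3LYP-D3(BJ)/def2-SVP. On the progress of each bond, H4-C3 stands at 40% of its change in bond order at the transition state, and H4-C4 stands at 41% of its change in bond order. H4-C4 and H4-C3 are about equally far along at the transition state, with a synchronicity of 0.99 at the transition state.

What of the carbon chain between C4 and C1? The saddle point shows a C4-C6 bond order of 1.22 at the transition state, a C10-C1 bond order of 1.29 and a C6-C10 bond order of 1.42.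

Where between reactant and product does this structure lie, and does the path stop at an intermediate on the way? The transition state is central, and the path has a single stage.

What charge does H4 carry as it moves between the two carbons, and does C3 change? The calculation places 0.13 e on H4 at the reactant end of the path and 0.13 e on H4 at the transition state. The same two points have -0.07 e on C3 at the reactant end of the path and 0.01 e on C3 at the transition state.

How high is the climb to this saddle point? Unless the sentence names something else, read every energy as electronic energy at ωB97M-V/def2-TZVP on geometries from B3LYP-D3(BJ)/def2-SVP in the gas phase and every barrier as measured from the minimum at the reactant end of the path. In the calculation the step needs a barrier that comes to 12.0 kcal/mol above the minimum at the reactant end of the path, in electronic energy at ωB97M-V/def2-TZVP//B3LYP-D3(BJ)/def2-SVP in the gas phase.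

Where does the step end? The product `C=C(OCC)/C(C)=C\N=C\C` closes the path with a reaction energy that comes to -27.2 kcal/mol between the minima at the two ends of the path, in electronic energy at ωB97M-V/def2-TZVP//B3LYP-D3(BJ)/def2-SVP in the gas phase.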